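`CCO[C:4]1=[C:7](C(=O)OC)[C:10](=[O:1])[C:6](=[O:8])[N:9]1C>>CCO/[C:4]([C:7](C(=O)OC)=[C:10]=[O:1])=[N:9]\C.[C-:6]#[O+:8]`

`COC(=O)[C:7]1=[C:4](C(F)(F)F)[N:9](C)[C:6](=[O:8])[C:10]1=O>>COC(=O)[C:7](/[C:4](C(F)(F)F)=[N:9]/C)=[C:10]=O.[C-:6]#[O+:8]`

As drawn, from left to right, either reaction is a loss of carbon monoxide from a pyrrole-2,3-dione to an imidoylketene.

The two reactants differ at one position: C4 bears an ethoxy group in the ethoxy member and a trifluoromethyl group in the trifluoromethyl member. Each reactant is built on one five-membered ring. Its atoms run N9, C4, C7, C10, C6 and back to N9. A methyl group sits on N9 and a methyl ester group on C7. C4 and C7 share the ring double bond. C10 and C6 are adjacent carbonyl carbons, and O8 is the oxygen on C6. In both members two bonds break, N9-C6 and C6-C10, and no bond forms. C6 leaves with O8 as carbon monoxide, and the ring is open. In the remaining chain N9-C4 rises to a double bond, C7-C4 drops to a single bond and C10-C7 rises to a double bond; in the carbon monoxide C6-O8 rises to a triple bond. The varied group sits on C4, an atom in neither broken bond and directly bonded to N9, one end of the broken N9-C6 bond. Each member gives two products: carbon monoxide and an imidoylketene, in which C4 is the imine carbon and C7 and C10 belong to the ketene unit.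

At 1.0 kcal/mol or less a gap counts as too close to call; all barriers here come from one level, B3LYP-D3(BJ)/def2-SVP, in the gas phase; one set of geometries, from B3LYP-D3(BJ)/def2-SVP, serves both kinds of energy, and the harmonic frequencies come from there too; the zero of both barriers is the reactant at its lowest located minimum; the free energies are for 298.15 K, each molecule taken as an ideal gas at 1 atm. The ethoxy member comes to a barrier of 46.7 kcal/mol in electronic energy, the trifluoromethyl member to one of 43.3 kcal/mol; between the two lies a gap of 3.4 kcal/mol, the trifluoromethyl member being the lower. In free energy the calculation gives 42.5 kcal/mol for the ethoxy member and 39.3 kcal/mol for the trifluoromethyl member; the gap is 3.2 kcal/mol, and the lower barrier is the trifluoromethyl member's. Between electronic energy and free energy the two barriers move by -4.2 kcal/mol (the ethoxy member) and -4.0 kcal/mol (the trifluoromethyl member): the gap (the trifluoromethyl member's barrier less the ethoxy member's) goes from -3.4 kcal/mol to -3.2 kcal/mol and so moves by 0.2 kcal/mol. Taking the counted pairs of the class together, 202 pairs of 139 reactions, a single barrier moves by a median of 4.6 kcal/mol, the gap of a pair by a median of 0.3 kcal/mol, signs left aside; eight of ten gaps keep within 0.8 kcal/mol; the order that is called in electronic energy, in 139 pairs, stands in free energy in 133, is turned round in none and is too close to call in 6; the count holds this pair too. When a further pair of the class is taken up, the gap in electronic energy stands for the gap in free energy, give or take 0.8 kcal/mol in eight cases of ten; the barriers themselves move at least twice as far: 4.6 kcal/mol in the median against 0.3 kcal/mol; these numbers are on the change of the kind of energy alone, not on how true the harmonic treatment is. The gap of this pair moves by 0.2 kcal/mol, which lies within the 0.8 kcal/mol of eight in ten; the pair's order holds: the trifluoromethyl member has the lower barrier in electronic energy and in free energy.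

How often such an estimate holds was counted on some computed cases of the class; for further cases it may hold less often.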